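`C=[C:8](/[C:7](C)=[CH:5]\C)[CH:6](N)[NH2:1]`

Three bonds are at stake in this step: C5-H1 forms, N1-H1 breaks, and C6-C8 breaks. The starting material is `C=C(/C(C)=C\C)C(N)N`, written with labels as `C=[C:8](/[C:7](C)=[CH:5]\C)[CH:6](N)[NH2:1]`. C6 carries two amino groups and is attached to C8, the inner carbon of a branched diene. H1 sits on N1, one of the two nitrogens on C6. C5 is the end carbon of the second alkene, joined to C8 through C7.

Follow the atoms round: H1, N1, C6, C8, C7, C5, and back to H1. At the saddle point these reacting atoms form a ring of six. As H1 is handed over to C5, the molecule comes apart into two pieces. C6-N1 rises to a double bond, which leaves `[H]/N=C\N`. C8-C7 rises to a double bond and C7-C5 drops to a single bond. C8 already has a double bond to its methylene end, so the hydrocarbon piece is the allene `C=C=C(C)CC`.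

The geometries of the saddle point and of the minima on both sides were optimised at B3LYP-D3(BJ)/def2-SVP. How high is the climb to this saddle point? And what does the number become when the energy is taken again at the two other levels on those structures?

A word on conventions before any energy: barriers are counted from the minimum at the reactant end of the path; unless something else is named they are given in electronic energy, in the gas phase, at B3LYP-D3(BJ)/def2-SVP.

The shifts come before the barriers. For the six-membered saddle point of this fragmentation, going from B3LYP-D3(BJ)/def2-SVP to M06-2X/def2-TZVP//B3LYP-D3(BJ)/def2-SVP, in electronic energy in the gas phase, raises the barrier, counted from the minimum at the reactant end of the path, by 5.4 kcal/mol. For the remaining level, going from B3LYP-D3(BJ)/def2-SVP to ωB97M-V/def2-TZVP//B3LYP-D3(BJ)/def2-SVP, in electronic energy in the gas phase, raises the barrier, counted from the minimum at the reactant end of the path, by 6.8 kcal/mol.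

Now the barriers themselves, in that order of levels: keeping the structures of the saddle point and of the minima on both sides as B3LYP-D3(BJ)/def2-SVP gave them, the barrier in electronic energy above the minimum at the reactant end of the path in the gas phase is 55.0 kcal/mol at B3LYP-D3(BJ)/def2-SVP, 60.4 kcal/mol at M06-2X/def2-TZVP and 61.8 kcal/mol at ωB97M-V/def2-TZVP.

What does the fragmentation cost between its two end points? The calculation finds a reaction energy in electronic energy between the minima at the two ends of the path at B3LYP-D3(BJ)/def2-SVP in the gas phase that comes to 16.2 kcal/mol. Next comes a reaction energy in electronic energy between the minima at the two ends of the path at M06-2X/def2-TZVP//B3LYP-D3(BJ)/def2-SVP in the gas phase that comes to 17.1 kcal/mol. The third value is a reaction energy in electronic energy between the minima at the two ends of the path at ωB97M-V/def2-TZVP//B3LYP-D3(BJ)/def2-SVP in the gas phase that comes to 18.2 kcal/mol.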